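`COC(=O)C[N+:3](=[CH2:7])[O-:1].[CH2:5]=[CH2:9]`

Five atoms make up the ring in which the bonds change: N3, C7, C5, C9 and O1. Three of them, N3, C7 and O1, belong to one molecule, and the other two, C5 and C9, are the carbons of the second molecule. As drawn, the reaction is `COC(=O)C[N+:3](=[CH2:7])[O-:1].[CH2:5]=[CH2:9]>>COC(=O)C[N:3]1[CH2:7][CH2:5][CH2:9][O:1]1`.

As drawn, from left to right, this step is a 1,3-dipolar cycloaddition of a nitrone to an alkene.

In the left-hand molecule, N3 carries the formal positive charge and O1, bonded to it, the formal negative one. N3 is doubly bonded to the methylene carbon C7 and singly bonded to a methylene group that leads on to the ester group. That ester group stands outside the ring of reacting atoms, and none of its bonds is drawn as changing. The alkene brings only C5 and C9, joined by a double bond.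

On the right-hand side the formal charges are gone, and the ring runs from N3 through C7, C5, C9 and O1 back to N3. Two bonds form, C7-C5 and O1-C9. C7-N3 drops to a single bond, and C5-C9 drops to a single bond. N3-O1 is drawn as a single bond on both sides.

The drawing leaves three matters open: where the transition state lies, how high it stands, and how far the bond changes have come there. Each can be put as a question to the calculation.

For all that comes next, unless something else is named, an energy here is an electronic energy at B3LYP-D3(BJ)/def2-SVP in the gas phase and a barrier is counted from the complex of the two partners. Throughout, the bond orders are of Wiberg's kind, in the IAO basis.

The pairs of atoms to look at are C7 with C5 and O1 with C9: 4% of the way along the stretch of the path in which the bonds change, the electronic energy at B3LYP-D3(BJ)/def2-SVP in the gas phase lies 3.2 kcal/mol above the complex of the two partners; C7-C5 measures 2.82 Å (bond order 0.06), O1-C9 measures 2.62 Å (0.06).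

Where does the transition state lie? 50% of the stretch of the path in which the bonds change lies before the transition state.

How high does it stand? The calculation gives a barrier that comes to 10.9 kcal/mol above the complex of the two partners, in electronic energy at B3LYP-D3(BJ)/def2-SVP in the gas phase. Beside it stands a barrier that comes to 13.7 kcal/mol above the complex of the two partners, in electronic energy at ωB97M-V/def2-TZVP//B3LYP-D3(BJ)/def2-SVP in the gas phase.

How far have the bond changes come at the transition state? Judged by how far the bond changes have come at the transition state, 36% on average (under 40% early, over 60% late), the transition state is early; the per cent of the stretch says where it lies on the way, which is another measure.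

As for the profile, the path has a single stage.

The atoms to look at again are C7, C5, O1 and C9: 75% of the way along the stretch of the path in which the bonds change, the electronic energy at B3LYP-D3(BJ)/def2-SVP in the gas phase lies 0.5 kcal/mol below the complex of the two partners; C7-C5 measures 1.82 Å (bond order 0.79), O1-C9 measures 1.92 Å (0.65).

At 75% of that stretch the path is not yet at its end: the energy there lies 28.7 kcal/mol above the minimum at the product end of the path. For the whole step the calculation has a reaction energy that comes to -29.2 kcal/mol between the minima at the two ends of the path, in electronic energy at B3LYP-D3(BJ)/def2-SVP in the gas phase.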